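In `O=[C:7]=[C:9](F)F.COC(=O)CC[C:3]#[CH:2]>>COC(=O)CC[C:3]1=[CH:2][C:9](F)(F)[C:7]1=O`, two bonds have to be made: C9-C2 and C7-C3. None of the drawn bonds breaks entirely: C9-C7 drops to a single bond, and C3-C2 goes from triple to double. C9 carries the two fluorine atoms, C7 carries the oxygen, C3 carries the chain that ends in the methyl ester, and C2 keeps its hydrogen. The atoms C2, C3, C7 and C9 make up a four-membered ring in the product, with C7 as its carbonyl carbon. The step drawn here, read from left to right, is a [2+2] cycloaddition of a ketene with an alkyne to a cyclobutenone.

The saddle point and the minima on both sides were optimised at B3LYP-D3(BJ)/def2-SVP in the gas phase, and every other level is a single point on those geometries. How high is the barrier at the level of the geometry itself? What does each of the other levels give, and how large is each difference?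

For the numbers that now come, unless something else is named, an energy here is an electronic energy at B3LYP-D3(BJ)/def2-SVP in the gas phase and a barrier is counted from the separated molecules. The geometry's own level yields a barrier of 4.2 kcal/mol at B3LYP-D3(BJ)/def2-SVP in the gas phase, in electronic energy, above the separated molecules. The same functional on a second basis set comes out with a barrier of 6.5 kcal/mol at B3LYP-D3(BJ)/def2-TZVP//B3LYP-D3(BJ)/def2-SVP in the gas phase, in electronic energy, above the separated molecules. The same functional family on a third basis set has a barrier of 8.3 kcal/mol at B3LYP/6-31G(d)//B3LYP-D3(BJ)/def2-SVP in the gas phase, in electronic energy, above the separated molecules. A second functional, on the basis set of the geometry's own level, yields a barrier of 7.8 kcal/mol at ωB97X-D/def2-SVP//B3LYP-D3(BJ)/def2-SVP in the gas phase, in electronic energy, above the separated molecules. That functional on a fourth basis set comes to a barrier of 8.3 kcal/mol at ωB97X-D/6-311+G(d,p)//B3LYP-D3(BJ)/def2-SVP in the gas phase, in electronic energy, above the separated molecules. A third functional, on the basis set of the first single point, arrives at a barrier of 9.0 kcal/mol at M06-2X/def2-TZVP//B3LYP-D3(BJ)/def2-SVP in the gas phase, in electronic energy, above the separated molecules.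

How much energy separates the four-membered ring from the two starting molecules? The geometry's own level returns a -74.7 kcal/mol reaction energy at B3LYP-D3(BJ)/def2-SVP in the gas phase, in electronic energy, between the separate, relaxed molecules of the two sides. The next entry in the series is a -68.2 kcal/mol reaction energy at B3LYP-D3(BJ)/def2-TZVP//B3LYP-D3(BJ)/def2-SVP in the gas phase, in electronic energy, between the separate, relaxed molecules of the two sides. Then comes a -71.0 kcal/mol reaction energy at B3LYP/6-31G(d)//B3LYP-D3(BJ)/def2-SVP in the gas phase, in electronic energy, between the separate, relaxed molecules of the two sides. The second functional contributes a -80.2 kcal/mol reaction energy at ωB97X-D/def2-SVP//B3LYP-D3(BJ)/def2-SVP in the gas phase, in electronic energy, between the separate, relaxed molecules of the two sides. On its other basis set, the entry is a -75.7 kcal/mol reaction energy at ωB97X-D/6-311+G(d,p)//B3LYP-D3(BJ)/def2-SVP in the gas phase, in electronic energy, between the separate, relaxed molecules of the two sides. The series closes with a -70.3 kcal/mol reaction energy at M06-2X/def2-TZVP//B3LYP-D3(BJ)/def2-SVP in the gas phase, in electronic energy, between the separate, relaxed molecules of the two sides.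

The differences in the barrier, taken against the geometry's own level, run through the levels in the same order. For the first single point, in electronic energy in the gas phase, the change from B3LYP-D3(BJ)/def2-SVP to B3LYP-D3(BJ)/def2-TZVP//B3LYP-D3(BJ)/def2-SVP raises the barrier, counted from the separated molecules, by 2.3 kcal/mol. For the third basis set, in electronic energy in the gas phase, the change from B3LYP-D3(BJ)/def2-SVP to B3LYP/6-31G(d)//B3LYP-D3(BJ)/def2-SVP raises the barrier, counted from the separated molecules, by 4.1 kcal/mol (this shift includes the effect of dropping the dispersion correction). With the second functional, in electronic energy in the gas phase, the change from B3LYP-D3(BJ)/def2-SVP to ωB97X-D/def2-SVP//B3LYP-D3(BJ)/def2-SVP raises the barrier, counted from the separated molecules, by 3.6 kcal/mol. On that functional's other basis set, in electronic energy in the gas phase, the change from B3LYP-D3(BJ)/def2-SVP to ωB97X-D/6-311+G(d,p)//B3LYP-D3(BJ)/def2-SVP raises the barrier, counted from the separated molecules, by 4.1 kcal/mol. For the third functional, in electronic energy in the gas phase, the change from B3LYP-D3(BJ)/def2-SVP to M06-2X/def2-TZVP//B3LYP-D3(BJ)/def2-SVP raises the barrier, counted from the separated molecules, by 4.8 kcal/mol.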